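`COC(=O)c1ccc([C:6]2=[CH:4][O:1][C:7]2(C)C)cc1>>COC(=O)c1ccc([C:6]([CH:4]=[O:1])=[C:7](C)C)cc1`

`C[C:7]1(C)[O:1][CH:4]=[C:6]1F>>C[C:7](C)=[C:6](F)[CH:4]=[O:1]`

The two reactions shown share their class: either one, taken from left to right as drawn, is a four-electron ring opening of a 2H-oxete.

The single change between the two reactions is the group on C6: the 4-(methoxycarbonyl)phenyl member has a benzene ring there, and the fluoro member has a fluorine atom. On the left-hand side of each reaction stands a four-membered ring of three carbons and one oxygen. Its atoms run O1, C4, C6, C7 and back to O1; C4 carries one hydrogen, C7 carries two methyl groups, and C4-C6 is drawn as the double bond of the ring. On the right-hand side of each reaction stands an open chain, an aldehyde with C4 as its carbonyl carbon. The same bonds change in the two members. O1-C7 breaks, and the ring is gone. O1-C4 rises to a double bond. C6-C7 rises to a double bond. C4-C6 drops to a single bond. C6 is one of the atoms whose bonds change, and the group stands directly on it on each side. On the left-hand side that atom is a ring carbon, on the right-hand side a chain carbon bonded to the aldehyde carbon C4. In the 4-(methoxycarbonyl)phenyl member the benzene ring is joined to C6 through one ring carbon, and the ester group stands para to that carbon, further off from the atoms whose bonds change.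

The level B3LYP-D3(BJ)/def2-SVP and electronic energy are common to the four reaction energies; the structures of reactants and products were optimised once, in the gas phase, and both media use them; one definition serves both members: right-hand side less left-hand side, taken between the reactant and the product, each at its lowest located minimum; lower means further towards the negative; at 1.0 kcal/mol or less apart, two reaction energies are too close to call.

The reaction energies in the gas phase are -18.2 kcal/mol (the 4-(methoxycarbonyl)phenyl member) and -32.5 kcal/mol (the fluoro member); the two differ by 14.3 kcal/mol, with the fluoro member the lower.

For the reaction energy in a conductor-like polarizable continuum model of acetonitrile the calculation returns -18.3 kcal/mol for the 4-(methoxycarbonyl)phenyl member and -33.0 kcal/mol for the fluoro member: the fluoro member is lower in reaction energy by 14.7 kcal/mol.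

Subtracting the 4-(methoxycarbonyl)phenyl member's reaction energy from the fluoro member's gives the energy of a formal exchange: the fluoro member's reaction forwards, the 4-(methoxycarbonyl)phenyl member's backwards.

From the gas phase to the conductor-like model of acetonitrile, -0.1 kcal/mol is the shift of the 4-(methoxycarbonyl)phenyl member's reaction energy and -0.5 kcal/mol that of the fluoro member's; the difference reads -14.3 kcal/mol in the gas phase and -14.7 kcal/mol in the conductor-like model of acetonitrile and so changes by 0.4 kcal/mol.

The count for this class covers 368 pairs built from 264 reactions: the median sizes are 1.0 kcal/mol for the shift of a reaction energy and 0.6 kcal/mol for the change of a difference; in eight pairs out of ten the change stays at 1.1 kcal/mol or less; of 303 pairs with a lower member in the gas phase, that member is still the lower in the conductor-like model of acetonitrile in 289, the other one in none, and the call is too close in 14; that count includes this pair.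

Looking ahead to the next pair of this class, take the difference in the conductor-like model of acetonitrile to be its value in the gas phase: within 1.1 kcal/mol of that value eight times out of ten; the lower member stays the lower in 289 of 303 pairs that can be ranked; the 0.6 kcal/mol of a difference compares with 1.0 kcal/mol for a reaction energy on its own: larger, though not double; agreement between the two settings is counted; the accuracy of the continuum model is a separate matter.

For this pair the rule is off by 0.4 kcal/mol, a miss within the 1.1 kcal/mol that covers eight pairs in ten; in the gas phase as in the conductor-like model of acetonitrile, the lower reaction energy belongs to the fluoro member.

How often such an estimate holds was counted on some computed cases of the class; for further cases it may hold less often.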